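Question: for the step `CC(C)(C1CCC1)[CH:5]=[O+:4][BH3-:7]>>CC(C)(C1CCC1)[CH2:5][O:4][BH2:7]`, how high is the barrier and what does the transition state look like?

The forecaster reasoned from the structures that the boron on O4 would make C5 strongly electrophilic. As drawn, from left to right, this step is a hydride shift from boron to carbon in the Lewis adduct of a borane and a carbonyl compound.

The drawing gives the rest of the starting point. In the reactant O4 is doubly bonded to C5 and singly bonded to B7, with a formal positive charge on O4 and a formal negative charge on B7. B7 carries three hydrogens, and H7 is one of them. C5 carries one hydrogen of its own and a quaternary carbon, which in turn bears two methyl groups and a cyclobutyl ring. In the product C5 carries two hydrogens, the former H7 being the new one, while B7 keeps the other two. O4 is singly bonded to C5 and to B7, and no formal charge remains. So H7-C5 forms, B7-H7 breaks and C5-O4 drops to a single bond.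

The forecaster argued that the purely alkyl substituent on C5 would donate a little electron density to that carbon. That donation should make C5 slightly less electrophilic and should push the barrier up. The forecaster judged that the bound borane and the position of H7 beside C5 would still keep the intrinsic barrier low. The forecaster concluded with a single figure for the free energy barrier above the adduct.

For the transition state the forecaster pictured H7 shared fairly evenly between B7 and C5. B7-H7 should be stretched noticeably beyond its normal length, and H7-C5 should be partly formed. The forecaster expected a definite distance for each of these two bonds. Pyramidalization at C5 and a lengthening carbon-oxygen bond would accompany the shift. The forecaster therefore concluded that the transition state would stand near the middle of the path.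

Three matters now have to be answered in turn: the height of the barrier, the two distances at the transition state, and the place of the transition state along the path.

The level is ωB97M-V/def2-TZVP//B3LYP-D3(BJ)/def2-SVP in the gas phase and the energies are given in free energy (harmonic, 1 M), unless something else is named; a barrier is counted from the minimum at the reactant end of the path. How do the bonds change along the path? Along the path the bonds change in one stage. The transition state that links the two ends carries a single imaginary frequency of 244i cm-1.

How high is the climb from the adduct to this point? For this step the calculation arrives at a barrier in free energy (harmonic, 1 M) above the minimum at the reactant end of the path at ωB97M-V/def2-TZVP//B3LYP-D3(BJ)/def2-SVP in the gas phase that comes to 13.7 kcal/mol. The blind forecast of 13.0 kcal/mol for the barrier in free energy (harmonic, 1 M) above the minimum at the reactant end of the path at ωB97M-V/def2-TZVP//B3LYP-D3(BJ)/def2-SVP in the gas phase came out 0.7 kcal/mol too low, which counts as a hit. For the whole passage from `[BH3-][O+]=CC(C)(C)C1CCC1` to `BOCC(C)(C)C1CCC1` the computed figure is a reaction energy in free energy (harmonic, 1 M) between the minima at the two ends of the path at ωB97M-V/def2-TZVP//B3LYP-D3(BJ)/def2-SVP in the gas phase that comes to -32.6 kcal/mol.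

Where does H7 sit at the transition state? Take the bond that has to break. The optimised structure at the start has a B7-H7 distance of 1.22 Å at the reactant end of the path, and the calculation then places a B7-H7 distance of 1.24 Å at the transition state. The forecast of 1.40 Å for B7-H7 came out 0.16 Å too long.

Next comes the bond that has to form, between H7 and the carbonyl carbon. The optimised transition state has an H7-C5 distance of 2.09 Å. The forecast of 1.45 Å for H7-C5 came out 0.64 Å too short. For comparison, the other end of the path has an H7-C5 distance of 1.10 Å at the product end of the path.

Which of the two bonds carries the motion of the imaginary mode? Of the stretching of the two forming and breaking bonds in the imaginary mode, H7-C5 makes up 99%, and of the stretching of the two forming and breaking bonds in the imaginary mode, B7-H7 makes up 1%.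

What remains is the place of the transition state along the path, and for this the electronic description is needed. The bond orders are of Wiberg's kind, in the IAO basis and the charges are IAO charges, at B3LYP-D3(BJ)/def2-SVP. The two bonds of the shift stand at a bond order of 0.06 for H7-C5 at the transition state and a bond order of 0.87 for B7-H7. Around them the oxygen has a bond order of 1.51 for C5-O4 and a bond order of 0.55 for B7-O4.

The charges of the three atoms of the shift can be set side by side for the two points. Boron has -0.26 e on B7 at the reactant end of the path against -0.20 e on B7 at the transition state. The moving hydrogen has -0.02 e on H7 at the reactant end of the path against -0.03 e on H7 at the transition state. The receiving carbon has 0.28 e on C5 at the reactant end of the path against 0.32 e on C5 at the transition state.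

How far have the two bonds come? H7-C5 has made 4% of its change in bond order, and B7-H7 has made 10% of its change in bond order. On average the two forming and breaking bonds stand at 7% of their change in bond order. The blind forecast that the transition state would be central does not hold: this is an early transition state.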